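One bond has to be made and none has to be broken outright in `O=[N+]([O-])/[CH:9]=[CH:8]/[CH:4]=[CH:6]\[CH:1]=[C:2]=O>>O=[N+]([O-])[C@H:9]1[C:2](=O)[CH:1]=[CH:6][CH:4]=[CH:8]1`: C2-C9 forms. Around it the drawn bonds of the chain shift: C1-C6 and C4-C8 rise to double bonds, while C2-C1, C6-C4 and C8-C9 drop to single bonds. The step drawn here, read from left to right, is a six-electron ring closure of a dienylketene to a cyclohexa-2,4-dienone.

C2 is the ketene carbon, bonded to oxygen and carrying no hydrogen. C9 sits at the other end of the chain and bears one hydrogen and the nitro group, whose nitrogen has a formal positive charge and one of whose oxygens has a formal negative charge. The remaining chain carbons, C1, C4, C6 and C8, each bear one hydrogen. The product is a six-membered ring with a ketone group, and the nitro group stays on the saturated ring carbon next to the carbonyl carbon.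

Several questions are open. How close are the two chain ends at the transition state? How much of the new bond exists there? Do the other bonds of the chain keep pace with it? Does charge build up on either end as they meet?

The optimised transition state has C2-C9 at 2.25 Å at the transition state, and the path ends with C2-C9 at 1.55 Å at the product end of the path. Throughout, the charges are IAO charges and the bond orders are of Wiberg's kind, in the IAO basis, at B3LYP-D3(BJ)/def2-SVP. The new bond appears as C2-C9 with a bond order of 0.25 at the transition state. C2-C9 has made 26% of its change in bond order. Placed on the path, this is an early transition state, and the path runs in one stage.

Now the rest of the chain at the saddle point. The chain bonds drawn single on the left of the arrow carry the values C1-C6 with a bond order of 1.34 at the transition state and C4-C8 with a bond order of 1.35. Those drawn double there appear as C2-C1 with a bond order of 1.41, C6-C4 with a bond order of 1.48 and C8-C9 with a bond order of 1.46.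

What of the charges on the two ends? The ketene carbon has a charge of 0.46 e on C2 at the reactant end of the path and then a charge of 0.42 e on C2 at the transition state. The carbon bearing the nitro group has a charge of -0.13 e on C9 at the reactant end of the path and then a charge of -0.17 e on C9 at the transition state.

How high is the climb, and where does the step end? On energies, unless something else is named, an energy here is an electronic energy at ωB97X-D/def2-SVP on geometries from B3LYP-D3(BJ)/def2-SVP in the gas phase, and a barrier is counted from the minimum at the reactant end of the path. The ring closure meets a 9.2 kcal/mol barrier in electronic energy above the minimum at the reactant end of the path at ωB97X-D/def2-SVP//B3LYP-D3(BJ)/def2-SVP in the gas phase. The step ends with a -23.8 kcal/mol reaction energy in electronic energy between the minima at the two ends of the path at ωB97X-D/def2-SVP//B3LYP-D3(BJ)/def2-SVP in the gas phase.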